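`C1COC([C:8]#[N+:6][S-:5])O1.C/[N:2]=[CH:9]/CC(F)(F)F`

Student: When people quote "the barrier" of a step like this one, which number do they mean?

Tutor: Start with the bonds: C8-C9 and S5-N2 have to form in `C1COC([C:8]#[N+:6][S-:5])O1.C/[N:2]=[CH:9]/CC(F)(F)F>>C[N:2]1[S:5][N:6]=[C:8](C2OCCO2)[C@H:9]1CC(F)(F)F`. In `[S-:5][N+:6]#[C:8]C1OCCO1`, C8 is triply bonded to N6, N6 bears the formal positive charge and S5 the formal negative one, while C8 also carries a ring with two oxygen atoms. In `C/[N:2]=[CH:9]/CC(F)(F)F`, C9 is doubly bonded to N2, N2 carries a methyl group and C9 a trifluoroethyl group. The product `C[N:2]1[S:5][N:6]=[C:8](C2OCCO2)[C@H:9]1CC(F)(F)F` holds a new five-membered ring. C9-N2 drops to a single bond there, and C8-N6 is drawn double.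

The step drawn here, read from left to right, is a 1,3-dipolar cycloaddition of a nitrile sulfide to an imine. This way round is one of two ways in which these two partners could add; calculation alone does not settle which way such partners take in an experiment.

All of this passes through one saddle point. How high does it stand? From where do we count? What happens to the number when the method changes while the structures stay as they are?

Let me fix our convention: energies are given in electronic energy at ωB97M-V/def2-TZVP//B3LYP-D3(BJ)/def2-SVP in the gas phase and a barrier is counted from the separated molecules, unless something else is named. Counted that way, the calculation finds a barrier of 14.6 kcal/mol in electronic energy above the separated molecules at ωB97M-V/def2-TZVP//B3LYP-D3(BJ)/def2-SVP in the gas phase.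

Now look at the reactant end of the path, a minimum in its own right, where the two molecules already lie together as a complex. The same saddle point, seen from there, carries a barrier of 18.8 kcal/mol in electronic energy above the complex of the two partners at ωB97M-V/def2-TZVP//B3LYP-D3(BJ)/def2-SVP in the gas phase.

How far apart do the two starting points lie?

Counted from the complex of the two partners the barrier in electronic energy at B3LYP-D3(BJ)/def2-SVP in the gas phase is 6.9 kcal/mol higher than counted from the separated molecules. The depth of the complex is no sharp number here: in a double-zeta basis close partners borrow each other's basis functions, and that lowers both the complex and the transition state by a few kcal/mol against the separated molecules.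

Next, keep the structures and change only the method. Then keeping the structures of the saddle point and of the minima on both sides as B3LYP-D3(BJ)/def2-SVP gave them, the barrier in electronic energy above the separated molecules in the gas phase is 8.2 kcal/mol at B3LYP-D3(BJ)/def2-SVP, 12.2 kcal/mol at B3LYP-D3(BJ)/def2-TZVP, 16.7 kcal/mol at ωB97X-D/def2-TZVP and 14.6 kcal/mol at ωB97M-V/def2-TZVP.

Take the shifts one at a time, each against the method that made the geometries. From B3LYP-D3(BJ)/def2-SVP to B3LYP-D3(BJ)/def2-TZVP//B3LYP-D3(BJ)/def2-SVP the barrier, counted from the separated molecules, rises by 4.0 kcal/mol; both barriers are in electronic energy in the gas phase. From B3LYP-D3(BJ)/def2-SVP to ωB97X-D/def2-TZVP//B3LYP-D3(BJ)/def2-SVP the barrier, counted from the separated molecules, rises by 8.5 kcal/mol; both barriers are in electronic energy in the gas phase.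

Where does the step lead, once the ring has closed?

The path shows a reaction energy that comes to -25.6 kcal/mol in electronic energy between the minima at the two ends of the path at B3LYP-D3(BJ)/def2-SVP in the gas phase.

The calculation also reaches a reaction energy that comes to -35.9 kcal/mol in electronic energy between the minima at the two ends of the path at ωB97M-V/def2-TZVP//B3LYP-D3(BJ)/def2-SVP in the gas phase.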